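`COC(OC)[C:5](=[O:1])[CH2:2][SiH:7](C)C`

Si7-O1 has to be made and Si7-C2 has to be broken in the reaction `COC(OC)[C:5](=[O:1])[CH2:2][SiH:7](C)C>>COC(OC)[C:5]([O:1][SiH:7](C)C)=[CH2:2]`. The step drawn here, read from left to right, is a 1,3-shift of a silyl group from carbon to oxygen.

The reactant `COC(OC)[C:5](=[O:1])[CH2:2][SiH:7](C)C` is an open-chain ketone, and neither species as drawn holds a ring. C5 is the carbonyl carbon, doubly bonded to O1. Its two other neighbours are the methylene carbon C2 and an unlabelled acetal carbon. That acetal carbon carries two methoxy groups and one hydrogen, and none of its bonds stands among those that change. O1 has C5 as its one neighbour. C2 carries two hydrogens and links C5 to the silicon atom Si7. Si7 bears one hydrogen and two methyl groups, and these three substituents remain on silicon through the step. The four reacting atoms therefore form the open chain O1, C5, C2, Si7, with silicon at one end and oxygen at the other.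

Four bonds change in this step. Si7-O1 forms and Si7-C2 breaks. C2-C5 rises to a double bond, and C5-O1 drops to a single bond. What is new in the product `[CH2:2]=[C:5]([O:1][SiH:7](C)C)C(OC)OC` is a silicon-oxygen link and a carbon-carbon double bond: O1 now bridges C5 and Si7, and C2 is a terminal methylene end doubly bonded to C5.

Electronic energies in the gas phase, barriers from the reactant at its lowest located minimum; both levels on geometries from B3LYP-D3(BJ)/def2-SVP. The barrier of this step: 38.4 kcal/mol at B3LYP-D3(BJ)/def2-SVP; 33.7 kcal/mol at ωB97M-V/def2-TZVP; the move, -4.7 kcal/mol. Of its class 118 steps are computed alike: for them that move has a median of -3.5 kcal/mol, and eight of ten lie between -4.1 kcal/mol and -2.7 kcal/mol: this step lies under the lower end of that span. A next step of this class computed alike: its barrier at B3LYP-D3(BJ)/def2-SVP plus the class's median, give or take 0.8 kcal/mol, is what to expect at ωB97M-V/def2-TZVP: it held in eight of ten or more of these steps. For this step the sum did not come within the allowance: 34.9 kcal/mol, 1.2 kcal/mol from its barrier at ωB97M-V/def2-TZVP; without the median added the miss is 4.7 kcal/mol; this step is itself among the 118 steps counted.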